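In `[cH:4]1[cH:3][n:1][n:9][cH:10][n:8]1.CS[CH:5]=[CH2:6]>>CS[C@@H:5]1[C@@H:10]2[N:9]=[N:1][C@@H:3]([CH:4]=[N:8]2)[CH2:6]1`, the ring atom C10 stands between N8 and N9, while C3 has N1 and C4 as its neighbours, and each of these two carbons carries one hydrogen. On the alkene, C5 bears the sulfur atom with its methyl group, and C6 is a methylene end. Two bonds form, C3-C6 and C10-C5, so the sulfur-bearing carbon becomes attached to the carbon flanked by two nitrogens, and the methylene end to the carbon beside N1. C6-C5 drops to a single bond. In the drawn product, N1-N9 rises to a double bond, and so does C4-N8.

The step drawn here, read from left to right, is a Diels-Alder reaction of an azine with an alkene.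

How high is the barrier of this step? Does one number describe it, or does the height depend on the kind of energy and on the point from which the count begins? Which value belongs to which choice?

Energies are given in electronic energy at ωB97M-V/def2-TZVP//B3LYP-D3(BJ)/def2-SVP in the gas phase, unless something else is named, and a barrier is counted from the separated molecules. The count begins with the bare quantity, and for this saddle point the calculation gives a barrier of 22.5 kcal/mol in electronic energy above the separated molecules at ωB97M-V/def2-TZVP//B3LYP-D3(BJ)/def2-SVP in the gas phase.

Zero-point energy is the vibrational energy that a molecule retains even in its lowest vibrational state. Once this term enters, the saddle point carries a barrier of 24.0 kcal/mol in electronic energy with zero-point energy above the separated molecules at ωB97M-V/def2-TZVP//B3LYP-D3(BJ)/def2-SVP in the gas phase. The next kind of energy brings a barrier of 23.2 kcal/mol in enthalpy above the separated molecules at ωB97M-V/def2-TZVP//B3LYP-D3(BJ)/def2-SVP in the gas phase. The free energy gives a barrier of 37.0 kcal/mol in free energy (harmonic, 1 atm) above the separated molecules at ωB97M-V/def2-TZVP//B3LYP-D3(BJ)/def2-SVP in the gas phase. As for the shift itself, going from electronic energy to free energy (harmonic, 1 atm) at B3LYP-D3(BJ)/def2-SVP in the gas phase raises the barrier, counted from the separated molecules, by 14.5 kcal/mol. The treatment of the low modes comes next, and with it the same saddle point carries a barrier of 37.4 kcal/mol in free energy (low modes after Grimme, 1 atm) above the separated molecules at ωB97M-V/def2-TZVP//B3LYP-D3(BJ)/def2-SVP in the gas phase. The standard state is the remaining choice, which brings a barrier of 35.1 kcal/mol in free energy (harmonic, 1 M) above the separated molecules at ωB97M-V/def2-TZVP//B3LYP-D3(BJ)/def2-SVP in the gas phase, and beside it a barrier of 35.5 kcal/mol in free energy (low modes after Grimme, 1 M) above the separated molecules at ωB97M-V/def2-TZVP//B3LYP-D3(BJ)/def2-SVP in the gas phase.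

From where is the barrier counted? Up to this point the zero has been the two separated molecules, yet the partners also form a complex, and that minimum is a starting point of its own. From it, the calculation gives a barrier of 27.8 kcal/mol in electronic energy above the complex of the two partners at ωB97M-V/def2-TZVP//B3LYP-D3(BJ)/def2-SVP in the gas phase. The corresponding count for the free energy comes to a barrier of 31.3 kcal/mol in free energy (harmonic, 1 atm) above the complex of the two partners at ωB97M-V/def2-TZVP//B3LYP-D3(BJ)/def2-SVP in the gas phase. For the distance between the two zeros, counted from the complex of the two partners the barrier in electronic energy at B3LYP-D3(BJ)/def2-SVP in the gas phase is 7.8 kcal/mol higher than counted from the separated molecules. Keep basis-set superposition in mind: with a double-zeta basis, partners that sit close use each other's basis functions, so the complex and the saddle point both come out a few kcal/mol too low relative to the separated molecules.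

There remains the far end of the path. The path ends with a -5.7 kcal/mol reaction energy in electronic energy between the minima at the two ends of the path at B3LYP-D3(BJ)/def2-SVP in the gas phase. The step shows a -11.2 kcal/mol reaction energy in electronic energy between the minima at the two ends of the path at ωB97M-V/def2-TZVP//B3LYP-D3(BJ)/def2-SVP in the gas phase.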